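Note to self, the step as drawn: `COC[C:9](=[O:8])[C:3](C)=[C:5](C)[CH3:6]>>COC/[C:9]([OH:8])=[C:3](\C)[C:5](C)=[CH2:6]`. Read the groups off the structures. C9 is the carbonyl carbon: it carries O8 and a methoxymethyl group. Next to it sits C3, which has one methyl group and is double-bonded to C5. C5 carries two methyl groups, and one of them is C6, the carbon that holds H6. So the atoms run in an open chain from C6 through C5, C3 and C9 to O8, with H6 on one end of that chain and the carbonyl oxygen at the other end. H6-O8 forms and H6-C6 breaks. C6-C5 rises to a double bond and C3-C9 rises to a double bond. C5-C3 drops to a single bond and C9-O8 drops to a single bond. As drawn, from left to right, this step is a [1,5] sigmatropic shift of hydrogen from a methyl group, cis to the carbonyl group, to the oxygen of an enone or enal, giving a dienol.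

Now what one would expect from these structures, going by the forecaster. The forecaster pictured one concerted stage, with the pi bonds of the carbon skeleton reorganizing in the same motion. It reasoned that the barrier would come from a strong carbon-hydrogen bond that had to be stretched considerably. The forecaster concluded that breaking of the carbon-hydrogen bond would lead formation of the oxygen-hydrogen bond. The forecaster judged the dienol less stable than the ketone, so the transition state should come late.

Now the calculation. What follows is electronic energy at B3LYP-D3(BJ)/def2-SVP in the gas phase, with each barrier counted from the minimum at the reactant end of the path, wherever nothing else is named. By bond order is meant the Wiberg bond order in the IAO basis, by charge the IAO charge.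

H6 is the atom to track, with O8 and C6 on either side of it. Look at H6 between O8 and C6: the point at 26% of the stretch of the path in which the bonds change has an electronic energy at B3LYP-D3(BJ)/def2-SVP in the gas phase of 17.4 kcal/mol above the minimum at the reactant end of the path, with 1.54 Å for H6-O8 (bond order 0.14), 1.14 Å for H6-C6 (0.76).

Where does the transition state lie? The transition state comes at 44% of the stretch of the path in which the bonds change. The climb to that saddle point comes out in the calculation as a barrier that comes to 29.8 kcal/mol in electronic energy above the minimum at the reactant end of the path at ωB97M-V/def2-TZVP//B3LYP-D3(BJ)/def2-SVP in the gas phase. Beside it stands a barrier that comes to 26.0 kcal/mol in electronic energy above the minimum at the reactant end of the path at B3LYP-D3(BJ)/def2-SVP in the gas phase. The blind forecast of 36.0 kcal/mol for the barrier in electronic energy above the minimum at the reactant end of the path at B3LYP-D3(BJ)/def2-SVP in the gas phase came out 10.0 kcal/mol too high. The blind forecast that the transition state would be late does not hold: the two forming and breaking bonds have made 54% of their change in bond order at the transition state, on average: by that measure (under 40% early, over 60% late) it is central; where it lies on the way, in per cent of the stretch, is another measure.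

How do the two bonds at H6 run against each other? H6-C6 reaches half of its change at 42% of the stretch of the path in which the bonds change, and H6-O8 reaches half of its change at 44% of that stretch. The blind forecast that H6-C6 would change before H6-O8 along the path stays open: the calculation does not settle it. On the shape of the path, the forecast that the path would run in one stage holds: along the path the bonds change in one stage.

Past the saddle point, back to H6, O8 and C6: the point at 75% of the stretch of the path in which the bonds change has an electronic energy at B3LYP-D3(BJ)/def2-SVP in the gas phase of 17.5 kcal/mol above the minimum at the reactant end of the path, with 0.99 Å for H6-O8 (bond order 0.72), 1.72 Å for H6-C6 (0.12). At 75% of that stretch the path is not yet at its end: the energy there lies 7.1 kcal/mol above the minimum at the product end of the path. In the calculation the step has a reaction energy that comes to 10.4 kcal/mol in electronic energy between the minima at the two ends of the path at B3LYP-D3(BJ)/def2-SVP in the gas phase.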